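Reading the drawing first: `C[Si](C)(C)[C:6]#[N+:2][O-:7].CC(=O)[C:4]#[CH:5]>>CC(=O)[c:4]1[o:7][n:2][c:6]([Si](C)(C)C)[cH:5]1` The molecule on the left is a chain of three atoms, C6, N2 and O7. C6 carries the trimethylsilyl group, so its neighbour on the outer side is silicon, and C6 is triple-bonded to N2. N2 holds O7 by a single bond, and the formal charges sit on these two: plus on N2, minus on O7. The other molecule is an alkyne with the carbons C4 and C5. C4 carries the acetyl group, so its neighbour on that side is a carbonyl carbon. C5 carries a hydrogen.

As drawn, from left to right, this step is a 1,3-dipolar cycloaddition of a nitrile oxide to an alkyne.

Two bonds form: C6-C5 and O7-C4. The new bond C6-C5 joins the silicon-bearing carbon to the hydrogen-bearing carbon; the new bond O7-C4 joins the oxygen to the acetyl-bearing carbon. The product as drawn holds a ring of five atoms. Going round it: O7, N2, C6, C5, C4, and back to O7. The trimethylsilyl group stays on C6, the acetyl group stays on C4, C5 keeps its hydrogen, and every atom on the left turns up on the right.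

Bookkeeping, so I read the numbers right later on. Barriers are counted from the complex of the two partners; unless something else is named they are given in electronic energy, in the gas phase, at B3LYP-D3(BJ)/def2-SVP. The charges are IAO charges and the bond orders are of Wiberg's kind, in the IAO basis.

Where does the transition state lie? The transition state comes at 26% of the stretch of the path in which the bonds change. The atoms to watch are C6, C5, O7 and C4. 26% into the stretch of the path in which the bonds change, the electronic energy at B3LYP-D3(BJ)/def2-SVP in the gas phase stands at 21.9 kcal/mol above the complex of the two partners; C6-C5 is 2.08 Å long (bond order 0.35), O7-C4 is 2.40 Å long (0.18).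

How high is the transition state? The calculation gives the step a 21.9 kcal/mol barrier in electronic energy above the complex of the two partners at B3LYP-D3(BJ)/def2-SVP in the gas phase. Beside it stands a 24.1 kcal/mol barrier in electronic energy above the complex of the two partners at ωB97M-V/def2-TZVP//B3LYP-D3(BJ)/def2-SVP in the gas phase.

How far have the bond changes come at the transition state? Judged by how far the bond changes have come at the transition state, 22% on average (under 40% early, over 60% late), the transition state is early; the per cent of the stretch says where it lies on the way, which is another measure.

Do C6-C5 and O7-C4 change together or one after the other? Along the path C6-C5 changes before O7-C4. C6-C5 reaches half of its change at 40% of the stretch of the path in which the bonds change, and O7-C4 reaches half of its change at 61% of that stretch. The path has a single stage.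

Now the same atoms once more, C6 with C5 and O7 with C4. 74% into the stretch of the path in which the bonds change, the electronic energy at B3LYP-D3(BJ)/def2-SVP in the gas phase stands at 13.8 kcal/mol below the complex of the two partners; C6-C5 is 1.52 Å long (bond order 1.06), O7-C4 is 1.86 Å long (0.72).

The point at 74% of that stretch is not the path's end: its energy stands 47.2 kcal/mol above the minimum at the product end of the path. The calculation finds a reaction energy in electronic energy between the minima at the two ends of the path at B3LYP-D3(BJ)/def2-SVP in the gas phase that comes to -61.0 kcal/mol.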